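`C/[N:6]=[N+:2](\C)[N-:7]C(=O)C(F)(F)F.C1CC1[CH:3]=[CH2:8]>>C[N:6]1[N:2](C)[N:7](C(=O)C(F)(F)F)[CH2:8][C@H:3]1C1CC1`

`CC(=O)[N-:7]/[N+:2](C)=[N:6]/C.C1CC1[CH:3]=[CH2:8]>>CC(=O)[N:7]1[N:2](C)[N:6](C)[C@@H:3](C2CC2)[CH2:8]1`

Read from left to right, both reactions drawn here are of one class: each is a 1,3-dipolar cycloaddition of an azimine to an alkene.

In the trifluoroacetyl member and the acetyl member alike, the alkene partner is an ethene unit with a cyclopropyl group on C3 and a terminal methylene carbon, C8. The azimine in both is an open chain of three nitrogen atoms, N6, N2 and N7. N6 carries a methyl group and is joined by a double bond to N2. N2 carries a second methyl group and the formal positive charge. N7 is joined to N2 by a single bond, carries the formal negative charge and bears an acyl group. The same two new bonds close the ring in both reactions: N6-C3 forms at the alkene carbon with the cyclopropyl group, and N7-C8 forms at the methylene end. The drawing shows no bond broken outright. N6-N2 drops to a single bond, and C3-C8 drops to a single bond. The one group that is changed is the acyl group on N7: trifluoroacetyl in the one member, acetyl in the other. Its carbonyl carbon is bonded directly to N7, so the change sits on an atom that gains a bond. The two groups differ in the three atoms on the carbon next to the carbonyl: fluorine in the trifluoroacetyl member, hydrogen in the acetyl member. Each product is a neutral, saturated five-membered ring running N6, N2, N7, C8, C3. The cyclopropyl ring stays intact on C3, the methyl groups stay on N6 and N2, and the acyl group stays on N7.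

Both kinds of energy rest on the geometries computed at B3LYP-D3(BJ)/def2-SVP, and the harmonic frequencies are computed there too; two barriers that lie 1.0 kcal/mol or less apart count as too close to call; all barriers here come from one level, B3LYP-D3(BJ)/def2-SVP, in the gas phase; the two barriers have the same kind of zero: the separated molecules; a zero-point-corrected energy holds the electronic energy and the zero-point energy of the harmonic vibrations. Each member's transition state is the endo one; the exo paths are not compared here. The barriers in electronic energy are 4.1 kcal/mol for the trifluoroacetyl member and 7.7 kcal/mol for the acetyl member; the gap is 3.6 kcal/mol, and the lower barrier is the trifluoroacetyl member's. For the trifluoroacetyl member the barrier in the zero-point-corrected energy is 6.1 kcal/mol, for the acetyl member it is 9.4 kcal/mol: the two lie 3.3 kcal/mol apart, and the trifluoroacetyl member has the lower barrier. The change from electronic energy to the zero-point-corrected energy moves the trifluoroacetyl member's barrier by +2.0 kcal/mol and the acetyl member's by +1.7 kcal/mol; the gap, the acetyl member's barrier less the trifluoroacetyl member's, goes from +3.6 kcal/mol to +3.3 kcal/mol: a move of 0.3 kcal/mol. Across 189 counted pairs of 162 reactions in this class, a single barrier moves by a median of 1.7 kcal/mol, the gap of a pair by a median of 0.2 kcal/mol, signs left aside; eight of ten gaps stay within 0.4 kcal/mol; where the gap is called in electronic energy, in 117 pairs, the order holds in the zero-point-corrected energy in 112, turns in none and is too close to call in 5; this pair is one of those counted. When a further pair of the class is taken up, the gap in electronic energy stands for the gap in the zero-point-corrected energy, give or take 0.4 kcal/mol in eight cases of ten; the barriers themselves move at least twice as far: 1.7 kcal/mol in the median against 0.2 kcal/mol; how true the harmonic treatment is lies outside these numbers. Worked on this pair: a move of 0.3 kcal/mol, within the allowance of 0.4 kcal/mol; the trifluoroacetyl member has the lower barrier in electronic energy and in the zero-point-corrected energy alike: the order holds.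

How often such an estimate holds was counted on some computed cases of the class; for further cases it may hold less often.

Outside that comparison, on the same geometries, the more reliable ωB97M-V/def2-TZVP gives electronic barriers of 13.0 kcal/mol for the trifluoroacetyl member and 15.3 kcal/mol for the acetyl member.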